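Let us put the reaction on the board, starting from the methoxycarbonyl member: `COC(=O)[CH:2]=[N+:6]=[N-:3].COC(OC)[C:5]#[C:4]C>>COC(=O)[C@H:2]1[N:6]=[N:3][C:4](C)=[C:5]1C(OC)OC`. On the alkyne `C[C:4]#[C:5]C(OC)OC`, C5 carries the acetal carbon and C4 carries a methyl group. On the diazo side, C2 carries the methoxycarbonyl group and one hydrogen, N3 is the terminal nitrogen, and N6 stands between them. Now we swap one group: the diazo partner becomes `CC[CH:2]=[N+:6]=[N-:3]`, with an ethyl group on C2, and the alkyne stays as it is. The change stands directly on an atom of a forming bond. We draw two new bonds, C2-C5 and N3-C4, and a ring of five atoms closes. In the same drawing, C2-N6 drops to a single bond, and the triple bond C5-C4 ends as a double bond in the ring.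

What should the swap do? We have a blind forecast to start from. The forecaster reasoned that the alkyne would be close to electron-neutral. It thought the filled orbital of the diazo unit would do the main work against that alkyne. It reasoned that the ethyl group would raise that orbital. The forecaster expected the methoxycarbonyl group to lower that orbital and to stabilise the reactant, with extra distortion energy on bending. The forecaster concluded that the ethyl member would have the lower barrier, and it guessed a size for the gap.

Here the level is ωB97M-V/def2-TZVP//B3LYP-D3(BJ)/def2-SVP in the gas phase, energies are told in electronic energy and a barrier is measured from the separated molecules, save where something else is named. The blind forecast that the ethyl member would have the lower barrier holds: the barrier in electronic energy above the separated molecules at ωB97M-V/def2-TZVP//B3LYP-D3(BJ)/def2-SVP in the gas phase for the methoxycarbonyl member, 15.5 kcal/mol, is higher than that for the ethyl member, 12.3 kcal/mol. The barrier in electronic energy above the separated molecules at ωB97M-V/def2-TZVP//B3LYP-D3(BJ)/def2-SVP in the gas phase of the ethyl member lies 3.2 kcal/mol below that of the methoxycarbonyl member. On the margin, the blind forecast of 4.0 kcal/mol for the gap by which the ethyl member would lie below the other, both barriers taken in electronic energy above the separated molecules at ωB97M-V/def2-TZVP//B3LYP-D3(BJ)/def2-SVP in the gas phase, came out 0.8 kcal/mol too large, which counts as a hit.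

Now the transition states. We begin at the carbon that carries the change, where C2-C5 stands. C2-C5 at the transition state of the methoxycarbonyl member, 2.21 Å, is shorter than that bond at the transition state of the ethyl member, 2.26 Å. Then we walk over to the terminal nitrogen N3 and its partner C4. N3-C4 at the transition state of the methoxycarbonyl member, 2.27 Å, is shorter than that bond at the transition state of the ethyl member, 2.38 Å.

A word on our yardstick for the bonds: bond orders are Wiberg bond orders in the IAO basis, at B3LYP-D3(BJ)/def2-SVP. How far have the forming bonds come? The mean share of their change in bond order that the two forming bonds have made at the transition state of the methoxycarbonyl member, 28%, and that at the transition state of the ethyl member, 24%, are about the same. Along the path as a whole, the transition state is early in both members. How evenly do the two forming bonds change? The synchronicity at the transition state of the methoxycarbonyl member, 0.92, is larger than that at the transition state of the ethyl member, 0.86. And where does each reaction end up? The reaction energy in electronic energy between the separate, relaxed molecules of the two sides at ωB97M-V/def2-TZVP//B3LYP-D3(BJ)/def2-SVP in the gas phase for the ethyl member, -61.7 kcal/mol, is lower than that for the methoxycarbonyl member, -53.4 kcal/mol.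

And the N3-C4 distance at the transition state: does it go along with the barrier?

In this pair the lower barrier in electronic energy above the separated molecules at ωB97M-V/def2-TZVP//B3LYP-D3(BJ)/def2-SVP in the gas phase goes with the longer N3-C4 distance at the transition state.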